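Here is my step, `C[N+:4](=[CH2:5])[N-:7]C(=O)C(F)(F)F.CC(=O)O[CH:2]=[CH2:9]>>CC(=O)O[C@H:2]1[CH2:5][N:4](C)[N:7](C(=O)C(F)(F)F)[CH2:9]1`: which bonds change, how high is its barrier, and how much room do I allow on a next step of the same class?

Two bonds have to be made, C5-C2 and N7-C9. C5-N4 drops to a single bond, and C2-C9 drops to a single bond. The step drawn here, read from left to right, is a 1,3-dipolar cycloaddition of an azomethine imine to an alkene.

Let us take the partners one at a time. The dipole is `[CH2:5]=[N+:4](C)[N-:7]C(=O)C(F)(F)F`, an open chain of three atoms: C5, N4 and N7. C5 is a methylene end joined by a double bond to N4. N4 bears a methyl group and the formal positive charge. N7 is singly bonded to N4, bears the formal negative charge and carries a carbonyl group whose carbon holds a trifluoromethyl group. The alkene is `[CH2:9]=[CH:2]OC(C)=O`. Its C2 bears one hydrogen and the acetoxy group, attached through oxygen, and its C9 is a methylene end.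

The product `CC(=O)O[C@H:2]1[CH2:5][N:4](C)[N:7](C(=O)C(F)(F)F)[CH2:9]1` holds one new ring of five atoms, in which the two nitrogens are neighbours and carry no formal charge. C2, drawn as a stereocentre, now bears the acetoxy group, one hydrogen and the two ring carbons C5 and C9. The transition state of this step has the exo shape, with the acetoxy group as the reference group.

Barriers from the separated molecules, in electronic energy, in the gas phase, on geometries optimised at B3LYP-D3(BJ)/def2-SVP. The barrier of this step: 12.1 kcal/mol at M06-2X/def2-TZVP; 11.2 kcal/mol at ωB97M-V/def2-TZVP; the move, -0.9 kcal/mol. The 339 steps of its class computed alike show -0.7 kcal/mol in the median for that change, eight of ten between -1.2 kcal/mol and -0.1 kcal/mol: this step lies inside that span. For a next step computed alike expect the barrier at ωB97M-V/def2-TZVP within 0.6 kcal/mol of its barrier at M06-2X/def2-TZVP plus the class's median: among the steps counted the allowance covered eight of ten or more. With no median added, this step's two barriers, 12.1 kcal/mol and 11.2 kcal/mol, are 0.9 kcal/mol apart; counting the median in, the sum is 11.4 kcal/mol, the distance 0.2 kcal/mol: within the allowance. This step belongs to the 339 steps counted.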